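`COC(=O)[C:7](C#N)=[N+:4]=[N-:6].C[C:5]#[C:3]C(F)(F)F`

Two bonds have to be made: C7-C5 forms, and N6-C3 forms. No bond is drawn as broken. The starting materials are `COC(=O)[C:7](C#N)=[N+:4]=[N-:6]` and `C[C:5]#[C:3]C(F)(F)F`, and the ring compound that comes out of them is `COC(=O)[C@@:7]1(C#N)[N:4]=[N:6][C:3](C(F)(F)F)=[C:5]1C`.

What sits where? In the diazo compound, C7 carries a methyl ester group and a cyano group and is drawn with a double bond to N4, which bears a formal positive charge. N4 is in turn double-bonded to the terminal N6, which bears the formal negative charge. In the alkyne, C5 carries a methyl group and C3 carries the trifluoromethyl group.

What else has to change in the drawing? C7-N4 drops to a single bond. The triple bond of the alkyne ends as the double bond of the ring. In the product C7 is bonded to four different neighbours, namely the ester carbon, the cyano carbon, N4 and C5. The product ring has five members: C7, N4, N6, C3 and C5.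

What does the arrangement of the reacting atoms look like at the saddle point? These same five atoms form a ring of five there, with the ester carbonyl group s-trans to the reacting C7-N4 double bond.

Three things are open. Where on the path does the transition state lie? How long are the two new bonds there? How high is the barrier?

Two conventions are needed to read the answers. On the energies, unless something else is named, an energy here is an electronic energy at B3LYP-D3(BJ)/def2-SVP in the gas phase, and a barrier is counted from the complex of the two partners. On the electronic description, charges are IAO charges and bond orders are Wiberg bond orders in the IAO basis.

Does the path pass through an intermediate between the two bond formations? In the calculation, the path runs in one stage.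

Where is the top of that path? By the computed progress of the bonds, the transition state lies at 37% of the stretch of the path in which the bonds change, and judged by how far the bond changes have come, the transition state is early.

How do the two contacts stand at that place? Look at the distance from the substituted carbon of the diazo compound to the methyl-bearing alkyne carbon, and at the distance from the terminal nitrogen to the carbon with the trifluoromethyl group: 37% into the stretch of the path in which the bonds change, the electronic energy at B3LYP-D3(BJ)/def2-SVP in the gas phase stands at 26.0 kcal/mol above the complex of the two partners; C7-C5 is 2.32 Å long (bond order 0.27), N6-C3 is 2.11 Å long (0.33).

How high is the climb, then? The optimised saddle point corresponds to a barrier of 26.0 kcal/mol in electronic energy above the complex of the two partners at B3LYP-D3(BJ)/def2-SVP in the gas phase. A single-point energy on the same geometries yields a barrier of 27.7 kcal/mol in electronic energy above the complex of the two partners at ωB97M-V/def2-TZVP//B3LYP-D3(BJ)/def2-SVP in the gas phase.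

When does each new bond reach the middle of its change? For the carbon-carbon contact, C7-C5 is half changed at 54% of the stretch of the path in which the bonds change. For the nitrogen-carbon contact, N6-C3 is half changed at 52% of that stretch.

What remains is the product end of the path. The things to look at are again the two ring-closing distances, their bond orders, and the energy against the complex: 96% into the stretch of the path in which the bonds change, the electronic energy at B3LYP-D3(BJ)/def2-SVP in the gas phase stands at 14.9 kcal/mol below the complex of the two partners; C7-C5 is 1.63 Å long (bond order 0.90), N6-C3 is 1.51 Å long (1.01).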